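Study notes on one ring closure. The forecaster could see the drawn structures, the bonds that change, the level, the medium and the question; every number of the calculation stayed hidden from it.

Start with the drawing, which is open to anyone. Reading the two molecules: partner A is `C[CH:1]=[C:9]=O`, which bears C1 and C9, and partner B is `[O:4]=[CH:7]CC1CCCC1`, which bears O4 and C7. C1 carries a methyl group and is double-bonded to C9, and C9 also has its own double-bonded oxygen. C7 carries a cyclopentylmethyl group and is double-bonded to O4. The product as drawn holds a four-membered ring with one oxygen in it. Two bonds form, C1-C7 and C9-O4. C1-C9 drops to a single bond, and C7-O4 drops to a single bond.

Now the forecaster's line of thought. The forecaster reasoned that O4 would attack C9 as the electrophilic carbon of the cumulated system. It expected that attack to lead the event, with C1-C7 closing only as the ring came shut. The forecaster pictured C9-O4 as largely formed at the transition state and C1-C7 as still long. The forecaster reasoned that an ordinary aliphatic aldehyde with no acid to polarize it would react slowly in the gas phase. It argued that the orbital symmetry of a four-centre closure would add to the cost. The forecaster concluded that the barrier above the complex of the partners should be that of a slow uncatalysed process. The forecaster reasoned that averaging the advanced oxygen attack against the trailing carbon-carbon closure would put the transition state midway along the path. The forecaster judged the transition state central.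

That leaves two things to look up: how high the climb is, and what the saddle point looks like.

Now the calculation, starting from the frontier orbitals of the separate partners. The gap from the HOMO of partner A to the LUMO of partner B at B3LYP-D3(BJ)/def2-SVP, 5.6 eV, is smaller than the gap from the HOMO of partner B to the LUMO of partner A at B3LYP-D3(BJ)/def2-SVP, 6.0 eV. The orbitals behind the opening gap are the HOMO of partner A at -6.2 eV at B3LYP-D3(BJ)/def2-SVP and the LUMO of partner B at -0.7 eV at B3LYP-D3(BJ)/def2-SVP. Those behind the other gap are the HOMO of partner B at -7.0 eV at B3LYP-D3(BJ)/def2-SVP and the LUMO of partner A at -1.0 eV at B3LYP-D3(BJ)/def2-SVP.

Next the height of the climb. What follows is electronic energy at ωB97M-V/def2-TZVP on geometries from B3LYP-D3(BJ)/def2-SVP in the gas phase wherever nothing else is named, with each barrier counted from the complex of the two partners. I want the spread over the functionals in one place for later. With the saddle point and the minima on both sides kept as optimised at B3LYP-D3(BJ)/def2-SVP, the barrier in electronic energy above the complex of the two partners in the gas phase comes to 26.2 kcal/mol at B3LYP-D3(BJ)/def2-SVP, 24.9 kcal/mol at B3LYP-D3(BJ)/6-31G(d), 28.9 kcal/mol at M06-2X/def2-TZVP, 29.8 kcal/mol at ωB97X-D/6-311+G(d,p) and 28.1 kcal/mol at ωB97M-V/def2-TZVP. The blind forecast of 31.0 kcal/mol for the barrier in electronic energy above the complex of the two partners at ωB97M-V/def2-TZVP//B3LYP-D3(BJ)/def2-SVP in the gas phase was 2.9 kcal/mol too high.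

Continuum solvent is a separate entry for these notes. Going from the gas phase to the SMD (solvation model based on density) continuum model of toluene at B3LYP-D3(BJ)/def2-SVP, in electronic energy, lowers the barrier, counted from the complex of the two partners, by 1.1 kcal/mol. Next to that entry goes the acetonitrile one: going from the gas phase to the SMD (solvation model based on density) continuum model of acetonitrile at B3LYP-D3(BJ)/def2-SVP, in electronic energy, lowers the barrier, counted from the complex of the two partners, by 1.9 kcal/mol. For the whole step the calculation has a reaction energy of -28.8 kcal/mol in electronic energy between the minima at the two ends of the path at ωB97M-V/def2-TZVP//B3LYP-D3(BJ)/def2-SVP in the gas phase.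

Now the saddle point itself. The path has a single stage, and the saddle point has a single imaginary frequency of 449i cm-1. For the carbon-carbon closure, the optimised structure has C1-C7 measuring 2.35 Å at the transition state. The forecast of 2.35 Å for C1-C7 was exactly right, which counts as a hit. The path finishes with C1-C7 measuring 1.55 Å at the product end of the path. Over on the oxygen side, the structure has C9-O4 measuring 1.77 Å at the transition state. The forecast of 1.80 Å for C9-O4 was 0.03 Å too long, which counts as a hit. The path finishes here with C9-O4 measuring 1.37 Å at the product end of the path.

Next, the motion across the saddle point. C9-O4 makes up 76% of the stretching of the two forming bonds in the imaginary mode, and C1-C7 makes up 24% of the stretching of the two forming bonds in the imaginary mode.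

Charges and bond orders need their convention written down once: the charges are IAO charges and the bond orders are of Wiberg's kind, in the IAO basis, at B3LYP-D3(BJ)/def2-SVP. On the partner with the methyl group, the calculation starts C1 with a charge of -0.35 e on C1 at the reactant end of the path and arrives at a charge of -0.29 e on C1 at the transition state. C9 starts with a charge of 0.42 e on C9 at the reactant end of the path and arrives at a charge of 0.44 e on C9 at the transition state.

The bond orders are the last thing to note down. The forming bonds stand at a bond order of 0.29 for C1-C7 and a bond order of 0.45 for C9-O4. The two drawn double bonds of the partners stand at a bond order of 1.39 for C1-C9 and a bond order of 1.40 for C7-O4. C1-C7 has covered 30% of the way to its product bond order, and C9-O4 has covered 42% of the way to its product bond order. On average the two forming bonds stand at 36% of their change in bond order, with a synchronicity of 0.83 at the transition state. The blind forecast that the transition state would be central does not hold: this is an early transition state.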